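`FC(F)(F)[C:8]#[N+:7][O-:5].COC(=O)[C:3](CO)=[CH2:4]`

Two bonds have to be made: C8-C4 forms and O5-C3 forms. No bond is broken outright. In the drawn structures the C8-N7 triple bond drops to a double bond, and C4-C3 drops to a single bond.

Which molecules bring these atoms? The nitrile oxide `FC(F)(F)[C:8]#[N+:7][O-:5]` carries a trifluoromethyl group on C8 and has O5 at the other end of its three-atom chain. The alkene `COC(=O)[C:3](CO)=[CH2:4]` has a methylene end, C4, while C3 bears both the ester group and the hydroxymethyl group. The carbon end of the chain meets the methylene end, and O5 meets the substituted carbon C3.

What comes out? The product is `COC(=O)[C@@:3]1(CO)[O:5][N:7]=[C:8](C(F)(F)F)[CH2:4]1`, in which C3, O5, N7, C8 and C4 are joined in a ring.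

What does the saddle point look like? The reacting atoms form a ring of five atoms there, with the ester carbonyl group s-trans to the reacting C4-C3 double bond. This geometry, and the minima on both sides, were optimised at B3LYP-D3(BJ)/def2-SVP in the gas phase.

How high is the barrier, and what is the energy of the reaction? A convention comes before any number: unless something else is named, an energy here is an electronic energy at B3LYP-D3(BJ)/def2-SVP in the gas phase, and a barrier is counted from the separated molecules. The optimised structures yield a 3.6 kcal/mol barrier in electronic energy above the separated molecules at B3LYP-D3(BJ)/def2-SVP in the gas phase. For the ring closure as a whole the calculation gives a -49.3 kcal/mol reaction energy in electronic energy between the separate, relaxed molecules of the two sides at B3LYP-D3(BJ)/def2-SVP in the gas phase.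

What does the next level say of the same structures? A single point finds a 9.2 kcal/mol barrier in electronic energy above the separated molecules at B3LYP/6-31G(d)//B3LYP-D3(BJ)/def2-SVP in the gas phase. Against the geometry's own level, going from B3LYP-D3(BJ)/def2-SVP to B3LYP/6-31G(d)//B3LYP-D3(BJ)/def2-SVP, in electronic energy in the gas phase, raises the barrier, counted from the separated molecules, by 5.6 kcal/mol. The reaction energy comes out as a -46.1 kcal/mol reaction energy in electronic energy between the separate, relaxed molecules of the two sides at B3LYP/6-31G(d)//B3LYP-D3(BJ)/def2-SVP in the gas phase.

And with the same basis set under another name? Here stands a 7.3 kcal/mol barrier in electronic energy above the separated molecules at M06-2X/6-31G(d)//B3LYP-D3(BJ)/def2-SVP in the gas phase. For the shift, going from B3LYP-D3(BJ)/def2-SVP to M06-2X/6-31G(d)//B3LYP-D3(BJ)/def2-SVP, in electronic energy in the gas phase, raises the barrier, counted from the separated molecules, by 3.8 kcal/mol.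

What of the level that shares the basis set of the geometry? It has a 4.2 kcal/mol barrier in electronic energy above the separated molecules at PBE0-D3(BJ)/def2-SVP//B3LYP-D3(BJ)/def2-SVP in the gas phase. In the comparison, going from B3LYP-D3(BJ)/def2-SVP to PBE0-D3(BJ)/def2-SVP//B3LYP-D3(BJ)/def2-SVP, in electronic energy in the gas phase, moves the barrier, counted from the separated molecules, by 0.6 kcal/mol, which counts as about the same.

What remains? One further level, for which going from B3LYP-D3(BJ)/def2-SVP to ωB97M-V/def2-TZVP//B3LYP-D3(BJ)/def2-SVP, in electronic energy in the gas phase, raises the barrier, counted from the separated molecules, by 5.4 kcal/mol. Outside that comparison, ωB97M-V/def2-TZVP, which benchmarks usually find more accurate, gives this step a reaction energy of -56.5 kcal/mol on the same geometries. ωB97M-V/def2-TZVP also gives this step a barrier of 8.9 kcal/mol, though it may overshoot there.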